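For the step `CC(C)C[C@H:4]1[CH:7]=[CH:2][CH2:6][S:5]1(=O)=O>>CC(C)C/[CH:4]=[CH:7]/[CH:2]=[CH2:6].O=[S:5]=O`, what barrier and reaction energy does the calculation give, and how far do they differ from level to level?

C4-S5 and C6-S5 break, so S5 leaves the ring with its two oxygens. C4-C7 rises to a double bond, C2-C6 rises to a double bond, and C7-C2 drops to a single bond. The five-membered ring of the reactant opens, and the alkyl chain on C4 stays as drawn. Two separate molecules stand on the right. The step drawn here, read from left to right, is a cheletropic loss of sulfur dioxide from a 3-sulfolene to a diene.

The saddle point and the minima on both sides were optimised at B3LYP-D3(BJ)/def2-SVP, and every other level here is a single point on those geometries. Three questions are open. How high is the saddle point above the reactant? What energy separates the two sides of the step? How far do these numbers shift from one level to the next?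

What follows is electronic energy at B3LYP-D3(BJ)/def2-SVP in the gas phase wherever nothing else is named, with each barrier counted from the reactant at its lowest located minimum. The geometry's own level gives the step a barrier of 19.2 kcal/mol in electronic energy above the reactant at its lowest located minimum at B3LYP-D3(BJ)/def2-SVP in the gas phase. Between its two sides stands a 9.2 kcal/mol reaction energy in electronic energy between the separate, relaxed molecules of the two sides at B3LYP-D3(BJ)/def2-SVP in the gas phase.

Now the single points, one name after another. The first of them gives a barrier of 18.2 kcal/mol in electronic energy above the reactant at its lowest located minimum at B3LYP/def2-SVP//B3LYP-D3(BJ)/def2-SVP in the gas phase. For the two sides, the calculation has a -0.6 kcal/mol reaction energy in electronic energy between the separate, relaxed molecules of the two sides at B3LYP/def2-SVP//B3LYP-D3(BJ)/def2-SVP in the gas phase. In electronic energy in the gas phase, the change from B3LYP-D3(BJ)/def2-SVP to B3LYP/def2-SVP//B3LYP-D3(BJ)/def2-SVP moves the barrier, counted from the reactant at its lowest located minimum, by 1.0 kcal/mol, which counts as about the same.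

Next comes a change of basis set alone, and the step then has a barrier of 21.2 kcal/mol in electronic energy above the reactant at its lowest located minimum at B3LYP-D3(BJ)/6-31G(d)//B3LYP-D3(BJ)/def2-SVP in the gas phase. The two sides now stand at an 11.6 kcal/mol reaction energy in electronic energy between the separate, relaxed molecules of the two sides at B3LYP-D3(BJ)/6-31G(d)//B3LYP-D3(BJ)/def2-SVP in the gas phase. In electronic energy in the gas phase, the change from B3LYP-D3(BJ)/def2-SVP to B3LYP-D3(BJ)/6-31G(d)//B3LYP-D3(BJ)/def2-SVP raises the barrier, counted from the reactant at its lowest located minimum, by 2.0 kcal/mol.

A different name enters with a barrier of 27.2 kcal/mol in electronic energy above the reactant at its lowest located minimum at M06-2X/6-311+G(d,p)//B3LYP-D3(BJ)/def2-SVP in the gas phase. Beside it stands a 14.5 kcal/mol reaction energy in electronic energy between the separate, relaxed molecules of the two sides at M06-2X/6-311+G(d,p)//B3LYP-D3(BJ)/def2-SVP in the gas phase. In electronic energy in the gas phase, the change from B3LYP-D3(BJ)/def2-SVP to M06-2X/6-311+G(d,p)//B3LYP-D3(BJ)/def2-SVP raises the barrier, counted from the reactant at its lowest located minimum, by 8.1 kcal/mol.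

What of the two remaining levels? One keeps the basis set of the optimisation and gives a barrier of 27.6 kcal/mol in electronic energy above the reactant at its lowest located minimum at ωB97X-D/def2-SVP//B3LYP-D3(BJ)/def2-SVP in the gas phase. Its value for the two sides is a 13.0 kcal/mol reaction energy in electronic energy between the separate, relaxed molecules of the two sides at ωB97X-D/def2-SVP//B3LYP-D3(BJ)/def2-SVP in the gas phase. In electronic energy in the gas phase, the change from B3LYP-D3(BJ)/def2-SVP to ωB97X-D/def2-SVP//B3LYP-D3(BJ)/def2-SVP raises the barrier, counted from the reactant at its lowest located minimum, by 8.4 kcal/mol.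

The last single point gives a barrier of 32.2 kcal/mol in electronic energy above the reactant at its lowest located minimum at ωB97M-V/def2-TZVP//B3LYP-D3(BJ)/def2-SVP in the gas phase. For the two sides it has a 17.1 kcal/mol reaction energy in electronic energy between the separate, relaxed molecules of the two sides at ωB97M-V/def2-TZVP//B3LYP-D3(BJ)/def2-SVP in the gas phase. In electronic energy in the gas phase, the change from B3LYP-D3(BJ)/def2-SVP to ωB97M-V/def2-TZVP//B3LYP-D3(BJ)/def2-SVP raises the barrier, counted from the reactant at its lowest located minimum, by 13.0 kcal/mol.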